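Let us start with what the drawing shows. In `COc1ccc([C:2]#[N+:7][CH2-:1])cc1` the carbon C2 carries the methoxyphenyl ring and is triply bonded to the positively charged N7, and N7 holds the methylene end C1 with its formal negative charge. In `C[C:9]#[CH:5]` the alkyne carbon C9 bears a methyl group, while C5 bears only a hydrogen. Our product is `COc1ccc([C:2]2=[N:7][CH2:1][CH:5]=[C:9]2C)cc1`, a five-membered ring.

Reading across the arrow, C2-C9 forms and C1-C5 forms, so the aryl-bearing carbon ends up next to the methyl-bearing carbon. C9-C5 drops to a double bond, and so does C2-N7. N7 stays between C2 and C1 throughout.

All geometries we use, the saddle point and the minima on both sides of it, were optimised at B3LYP-D3(BJ)/def2-SVP in the gas phase; every other level is a single point on those structures. What we ask at the board is this: how high is the barrier of this step, and how does the number differ when we change the level?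

We fix our convention: unless something else is named, an energy here is an electronic energy at B3LYP-D3(BJ)/def2-SVP in the gas phase, and a barrier is counted from the separated molecules.

We take the shifts before the barriers themselves, and we begin with the level nearest in name to the geometry's own. In the calculation, going from B3LYP-D3(BJ)/def2-SVP to B3LYP/def2-SVP//B3LYP-D3(BJ)/def2-SVP, in electronic energy in the gas phase, raises the barrier, counted from the separated molecules, by 5.8 kcal/mol. Next in our order, going from B3LYP-D3(BJ)/def2-SVP to M06-2X/def2-TZVP//B3LYP-D3(BJ)/def2-SVP, in electronic energy in the gas phase, raises the barrier, counted from the separated molecules, by 3.2 kcal/mol. Then we come to the range-separated family, where going from B3LYP-D3(BJ)/def2-SVP to ωB97X-D/def2-SVP//B3LYP-D3(BJ)/def2-SVP, in electronic energy in the gas phase, raises the barrier, counted from the separated molecules, by 2.4 kcal/mol. With the other basis set under the same name, going from B3LYP-D3(BJ)/def2-SVP to ωB97X-D/def2-TZVP//B3LYP-D3(BJ)/def2-SVP, in electronic energy in the gas phase, raises the barrier, counted from the separated molecules, by 3.8 kcal/mol. For the remaining level, going from B3LYP-D3(BJ)/def2-SVP to ωB97M-V/def2-TZVP//B3LYP-D3(BJ)/def2-SVP, in electronic energy in the gas phase, raises the barrier, counted from the separated molecules, by 2.7 kcal/mol.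

Now the barriers. The geometry's own level gives a 7.3 kcal/mol barrier in electronic energy above the separated molecules at B3LYP-D3(BJ)/def2-SVP in the gas phase. On the same structures we find a 13.2 kcal/mol barrier in electronic energy above the separated molecules at B3LYP/def2-SVP//B3LYP-D3(BJ)/def2-SVP in the gas phase. The third entry on our board is a 10.6 kcal/mol barrier in electronic energy above the separated molecules at M06-2X/def2-TZVP//B3LYP-D3(BJ)/def2-SVP in the gas phase. Below it we write a 9.7 kcal/mol barrier in electronic energy above the separated molecules at ωB97X-D/def2-SVP//B3LYP-D3(BJ)/def2-SVP in the gas phase. Beside that stands an 11.1 kcal/mol barrier in electronic energy above the separated molecules at ωB97X-D/def2-TZVP//B3LYP-D3(BJ)/def2-SVP in the gas phase. The computed list for this saddle point closes with a 10.0 kcal/mol barrier in electronic energy above the separated molecules at ωB97M-V/def2-TZVP//B3LYP-D3(BJ)/def2-SVP in the gas phase.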